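Put your finger on the methoxy group at the far end of this drawing: `COc1ccccc1C(=O)Nc1ccc[c:3]([NH:1][C:5](=[O:2])[c:4]2scc[cH:7]2)c1`. That methoxy group sits on a benzene ring, and the ring carbon beside it carries a carbonyl group. The carbonyl carbon is bonded to an amide nitrogen, and this nitrogen leads you on to another benzene ring. Walk around that ring to C3, which stands meta to the nitrogen you just left. C3 is bonded to N1, and N1 holds H1 and C5. C5 carries O2 and C4, and C4 belongs to a thiophene ring, with sulfur and C7 as its ring neighbours. You have reached the bond C5-N1. What moves here? The motion is a rotation around the carbon-nitrogen bond of an N-aryl amide. In the form it leaves C3 stands on the side of O2, and in the form it reaches H1 does. Both geometries and energies stem from OrbMol v2 (a neural network potential).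

The forecaster reasoned that the turn had to break the donation of the nitrogen lone pair into the carbonyl. The forecaster judged the barrier lower than in a simple alkyl amide, as the aryl ring already shared that lone pair and the electron-rich thiophene also fed the carbonyl. At the saddle point, the forecaster thought, the lone pair could swing toward the aryl ring and win back some conjugation, while the remote meta amide substituent counted for little. The end state looked uphill to the forecaster, with the rings forced onto the same side, crowding each other and twisting out of the amide plane. The forecaster also reckoned that the favourable dipole arrangement of the extended form was lost, with only some face-to-face ring attraction in return. As for the axis, the forecaster pictured it stretching at the transition state as the nitrogen pyramidalised and the double-bond character vanished.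

Now turn to the calculation. Values are gas-phase electronic energy, measured from the starting minimum. The turn costs a 10.6 kcal/mol barrier. A single initial conformer lies behind the barrier. The guess of 16.0 kcal/mol for the barrier lay 5.4 kcal/mol too high. Does the end lie uphill? The second minimum sits 1.1 kcal/mol above the first. The guess for end minus start, 3.5 kcal/mol, was 2.4 kcal/mol too high. You also meet a barrier of 9.5 kcal/mol for the way back. The potential was trained to match ωB97M-V in def2-TZVPD.

What does the axis do on the way? In the form it leaves C5-N1 is 1.37 Å, at the transition state 1.45 Å, in the form it reaches 1.38 Å. The forecast of 1.43 Å for the axis at the transition state lay 0.02 Å too short. How does N1 respond? The sum of the three bond angles at N1 is 358° in the form it leaves, about 340° at the saddle point and 357° in the form it reaches. And the carbonyl? At the transition state C5-O2 reads 1.20 Å; it is 1.21 Å in the form it leaves and 1.22 Å in the form it reaches. Now follow the groups on N1. The dihedral angle O2-C5-N1-H1 moves from about 165° through 71° at the saddle to about 5°. The torsion angle O2-C5-N1-C3 passes from about 0° in the form it leaves to -59° in the transition state and to about -155° in the form it reaches. At the saddle point both groups on N1 lean toward O2, one on each face of the carbonyl plane. Does the motion stay at this bond alone? The group joined through C3-N1 turns as well. C5-C4 turns as well on the way. The tilt about C5-C4, counted from flat, moves from about 20° through about 0° at the saddle to about 30°. At the saddle point C5-C4 measures 1.46 Å; it is 1.49 Å in the form it leaves and 1.49 Å in the form it reaches. Is there another route? Just one of the two paths over the top was computed.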